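Bonds to settle in `Clc1ccccc1[N+:8](=[CH2:7])[CH-:9]/[CH:2]=[CH:3]\[CH3:10]>>Clc1ccccc1[N:8]([CH3:7])/[CH:9]=[CH:2]\[CH:3]=[CH2:10]`: H10-C7 has to be made, H10-C10 has to be broken. As drawn, from left to right, this step is a [1,6] shift of hydrogen from a methyl group, cis to the dipole on the far carbon of the vinyl group, to the methylene end of a vinyl azomethine ylide, giving an N-methyl-1-aminodiene. The reactant, `[CH2:7]=[N+:8]([CH-:9]/[CH:2]=[CH:3]\[CH3:10])c1ccccc1Cl`, carries two formal charges: plus on N8, minus on C9. N8 has three neighbours: C7, joined to it by a double bond; C9, joined by a single bond; and an aryl group with chlorine ortho to the nitrogen. C7 bears two hydrogens. C9 bears one hydrogen and is singly bonded to C2. C2 and C3 share the double bond of the vinyl group, with one hydrogen each. C10 is the methyl carbon on C3, and H10 is one of its three hydrogens. In the product, `[CH2:10]=[CH:3]/[CH:2]=[CH:9]\[N:8]([CH3:7])c1ccccc1Cl`, C7 is a methyl carbon holding the former H10, and C10 is a methylene end with two hydrogens. N8-C7 drops to a single bond, C2-C9 rises to a double bond, C3-C2 drops to a single bond, and C10-C3 rises to a double bond. N8 and C9 bear no formal charge. Measured from the reactant at its lowest located minimum, the two barriers share one level, B3LYP-D3(BJ)/def2-SVP in the gas phase, which also gave geometries and harmonic frequencies; in this class one molecule passes through the saddle point. No vibration is ever at rest; what all of them keep at absolute zero is the zero-point energy, and its change enters the barrier. This step shows 4.8 kcal/mol as electronic barrier and 3.6 kcal/mol with zero-point energy, hence a correction of -1.2 kcal/mol. 127 steps of the class are counted: their median correction is -1.6 kcal/mol, and four of five run from -2.1 kcal/mol to -1.2 kcal/mol; this step's correction lies at the upper end of that range. With only the electronic barrier of a further step in hand: take off 1.6 kcal/mol, keep 0.5 kcal/mol as margin; at least four of five counted steps lay inside. Here: 4.8 kcal/mol less 1.6 kcal/mol leaves 3.2 kcal/mol, against 3.6 kcal/mol computed: 0.4 kcal/mol apart, inside the margin.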